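Look at the board with me: `C#[C:2][C:3](N)=O.C=[CH2:6]>>C=[CH:6][C:3](N)=O.C#[CH:2]`.

At first sight of these structures the forecaster pictured a four-center exchange between two carbon centers, with the amide carbon C3 migrating from C2 to C6 and H6 passing from C6 to C2. Read the drawing yourself: the bonds C2-H6 and C3-C6 form, while C6-H6 and C3-C2 break.

How high should such a step lie? The forecaster reasoned that two bonds would trade places in one event, with no lone pair and no pi system placed to feed the forming bonds in a symmetry-allowed way. It concluded that this cyclic exchange would be electronically disfavored. The forecaster expected a barrier above what any polar or radical route would need. The amide group on C3 might ease the charge at the migrating carbon slightly, and the pi systems of alkyne and alkene could soften the cost a little, but the forecaster judged that neither would change the picture.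

And the shape of the transition state? The forecaster reasoned that the step should be close to neutral, since bonds from carbon to carbon and from carbon to hydrogen would simply be traded for bonds of the same kinds on other carbons. The amide group would gain conjugation with the alkene in exchange for the conjugation it would give up with the alkyne. With no strong driving force either way, the transition state should be central. The forecaster expected the breaking C3-C2 to be slightly shorter than the forming C3-C6, since C3 would be leaving a shorter bond to an alkyne carbon and arriving at a longer bond to an alkene carbon.

Now turn to the calculation. Partner A is `C=[CH2:6]`, which bears C6 and H6, and partner B is `C#[C:2][C:3](N)=O`, which bears C2 and C3. The saddle point of this step carries a single imaginary frequency of 1261i cm-1. Which atoms move in that mode? C2-H6 makes up 53% of the stretching of the four forming and breaking bonds in the imaginary mode, and C6-H6 makes up 40% of the stretching of the four forming and breaking bonds in the imaginary mode.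

Take the forming carbon-carbon bond next. For it the calculation pairs C3-C6 at 1.50 Å at the product end of the path with C3-C6 at 1.90 Å at the transition state. The forecast of 2.12 Å for C3-C6 came out 0.22 Å too long.

What about the bond that C3 gives up? The optimised structures have C3-C2 at 1.47 Å at the reactant end of the path and C3-C2 at 2.13 Å at the transition state. The forecast of 2.05 Å for C3-C2 came out 0.08 Å too short, which counts as a hit. But the guess that C3-C2 would be slightly shorter than C3-C6 at the transition state does not hold: it is the longer of the two.

Lengths alone leave you asking how far each bond has come, so we need a measure. By bond order is meant the Wiberg bond order in the IAO basis, by charge the IAO charge, at B3LYP-D3(BJ)/def2-SVP. The calculation sets C6-H6 with a bond order of 0.53 at the transition state beside C3-C2 with a bond order of 0.31. On the forming side you read C3-C6 with a bond order of 0.44 and C2-H6 with a bond order of 0.21. The four forming and breaking bonds have made 45% of their change in bond order on average, with a synchronicity of 0.82 at the transition state. The blind forecast that the transition state would be central holds: the transition state is central.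

Where does the charge go? On C2 you find a charge of -0.07 e on C2 at the reactant end of the path, then a charge of -0.38 e on C2 at the transition state. On H6 you find a charge of 0.13 e on H6 at the reactant end of the path, then a charge of 0.25 e on H6 at the transition state.

Now the energy, and first its convention: barriers are counted from the complex of the two partners; unless something else is named they are given in electronic energy, in the gas phase, at ωB97M-V/def2-TZVP//B3LYP-D3(BJ)/def2-SVP. What does each partner pay to reach its transition-state shape? The electronic distortion energy of partner B at B3LYP-D3(BJ)/def2-SVP in the gas phase, 71.7 kcal/mol, is larger than that of partner A, 12.5 kcal/mol. The 12.5 kcal/mol of electronic energy to distort partner A, the 71.7 kcal/mol of electronic energy to distort partner B and the electronic interaction energy of 7.2 kcal/mol between them add up to the barrier of 91.4 kcal/mol in electronic energy above the separated molecules at B3LYP-D3(BJ)/def2-SVP in the gas phase.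

The step as a whole comes with a reaction energy in electronic energy between the minima at the two ends of the path at ωB97M-V/def2-TZVP//B3LYP-D3(BJ)/def2-SVP in the gas phase that comes to -3.2 kcal/mol. And the climb itself? The calculation arrives at a barrier in electronic energy above the complex of the two partners at ωB97M-V/def2-TZVP//B3LYP-D3(BJ)/def2-SVP in the gas phase that comes to 98.4 kcal/mol. The blind forecast of 75.0 kcal/mol for the barrier in electronic energy above the complex of the two partners at ωB97M-V/def2-TZVP//B3LYP-D3(BJ)/def2-SVP in the gas phase came out 23.4 kcal/mol too low.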